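Let us start at the board with what sits on the reacting atoms. We draw four partners for ethylene, `C=C`: first `C/[N+:4]([O-:2])=[N:9]/C(F)(F)F`, then `C/[N+:4]([O-:2])=[N:9]/c1ccccc1`, then `C/[N:9]=[N+:4](/C)[O-:2]` and finally `C/[N+:4]([O-:2])=[N:9]/C(C)(C)C`. All four share one spine. N4 bears a methyl group and the oxygen O2, N4 carries the formal positive charge, O2 carries the formal negative charge, and N4 is double-bonded to N9. The one thing we vary is the group on N9, and that group sits directly on a reacting atom, with nothing in between.

In the first drawing the group is trifluoromethyl, a carbon with three fluorines. In the second it is phenyl, attached through a carbon of its six-membered ring. In the third it is methyl, and in the fourth it is tert-butyl, a carbon with three methyl groups. In all four drawings, then, a carbon is the atom bonded to N9. We can sort them a little further: methyl and tert-butyl belong together as groups of carbon and hydrogen with single bonds only, phenyl stands alone with its ring of drawn double bonds, and trifluoromethyl alone carries fluorine.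

The reaction is the same on every line, and for the trifluoromethyl member we write `C/[N+:4]([O-:2])=[N:9]/C(F)(F)F.[CH2:7]=[CH2:8]>>C[N:4]1[O:2][CH2:8][CH2:7][N:9]1C(F)(F)F`. N9-C7 is one new bond and O2-C8 is the other. The product `C[N:4]1[O:2][CH2:8][CH2:7][N:9]1C(F)(F)F` has a five-membered ring made of N4, O2, C8, C7 and N9. N9-N4 drops to a single bond, and C7-C8 drops to a single bond as well. So what does the group on N9 do to the climb?

From the structures alone, one would expect a dipole with a low empty orbital and an electrophilic N9 to suit ethylene best. The forecaster reasoned that the trifluoromethyl group would supply exactly that, since it should pull density out of the three-atom unit and should cost nothing in conjugation. That member should have the lowest barrier. The methyl member should come next, since it would have no conjugation to break and nothing to push aside. The tert-butyl member should stand above methyl, since its three methyl arms would sit over N9 and would resist the pyramidalization of that atom. The phenyl member should stand highest, since the conjugation that stabilizes its reactant would have to be partly given up as N9 rehybridizes. The forecaster judged that any lowering of the empty orbital by phenyl would be outweighed by that loss.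

Now we turn to the energies, and the convention comes with them: the level is ωB97M-V/def2-TZVP//B3LYP-D3(BJ)/def2-SVP in the gas phase and the energies are given in electronic energy, unless something else is named; a barrier is counted from the separated molecules. The blind forecast that the barriers would rise in the order the trifluoromethyl member, the methyl member, the tert-butyl member and the phenyl member does not hold: in rising order of the barrier in electronic energy above the separated molecules at ωB97M-V/def2-TZVP//B3LYP-D3(BJ)/def2-SVP in the gas phase: the trifluoromethyl member, 21.9 kcal/mol; the phenyl member, 24.4 kcal/mol; the methyl member, 27.3 kcal/mol, and the tert-butyl member, 27.7 kcal/mol, about the same. Across the four, the calculation has a range of 5.8 kcal/mol between the lowest and the highest value of the barrier in electronic energy above the separated molecules at ωB97M-V/def2-TZVP//B3LYP-D3(BJ)/def2-SVP in the gas phase in the series. Beside it we write a range of 6.7 kcal/mol between the lowest and the highest value of the barrier in electronic energy above the separated molecules at B3LYP-D3(BJ)/def2-SVP in the gas phase in the series.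

Next on the board go the four reaction energies, one under each barrier. In the calculation, in rising order of the reaction energy in electronic energy between the separate, relaxed molecules of the two sides at ωB97M-V/def2-TZVP//B3LYP-D3(BJ)/def2-SVP in the gas phase: the trifluoromethyl member, -26.2 kcal/mol; the phenyl member, -20.4 kcal/mol, and the tert-butyl member, -19.5 kcal/mol, about the same; the methyl member, -16.8 kcal/mol. Does the reaction energy go along with the barrier here? Among the four members, in every pair that differs in both, the lower barrier in electronic energy above the separated molecules at ωB97M-V/def2-TZVP//B3LYP-D3(BJ)/def2-SVP in the gas phase goes with the lower reaction energy between the separate, relaxed molecules of the two sides; in one further pair the barrier differs though the reaction energy does not.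

Now we look at the transition state, where the reacting atoms form a ring of five atoms in every member. The bond to ask about is the new one at the nitrogen that carries the varied group. In the optimised structures, in rising order of the length of N9-C7 at the transition state: the methyl member, 2.04 Å; the phenyl member, 2.08 Å, and the tert-butyl member, 2.08 Å, and the trifluoromethyl member, 2.10 Å, about the same.

Before we ask how each bond has moved, we need one convention: the bond orders are of Wiberg's kind, in the IAO basis, at B3LYP-D3(BJ)/def2-SVP. We take the count bond by bond at the saddle point: N9-C7 has covered 41% of the way to its product bond order at the transition state of the trifluoromethyl member, and O2-C8 has covered 42% of the way to its product bond order. Then we do the same on the next line: N9-C7 has covered 44% of the way to its product bond order at the transition state of the phenyl member, and O2-C8 has covered 47% of the way to its product bond order. At the transition state of the phenyl member, O2-C8 and N9-C7 are about equally far along. Two further entries go on the board: the two forming bonds have made 46% of their change in bond order on average at the transition state of the methyl member, and the two forming bonds have made 44% of their change in bond order on average at the transition state of the tert-butyl member.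

How evenly do the two new bonds grow? The calculation has a synchronicity of 0.99 at the transition state of the trifluoromethyl member, and next to it a synchronicity of 0.97 at the transition state of the phenyl member. The remaining two entries are a synchronicity of 0.98 at the transition state of the methyl member and a synchronicity of 0.98 at the transition state of the tert-butyl member. One line finishes the board. The transition state is central in all four members.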